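`O=[N+]([O-])c1ccc([N:1]=[N+:5]=[N-:4])cc1.COC(=O)[C:9]#[N:6]`

The bonds to be made join N1 to C9 and N4 to N6, and the atoms stand labelled in the reaction as drawn: `O=[N+]([O-])c1ccc([N:1]=[N+:5]=[N-:4])cc1.COC(=O)[C:9]#[N:6]>>COC(=O)[c:9]1[n:1](-c2ccc([N+](=O)[O-])cc2)[n:5][n:4][n:6]1`.

The step drawn here, read from left to right, is a 1,3-dipolar cycloaddition of an organic azide to a cyano group.

The azide is an aryl azide: a benzene ring carries the chain of N1, N5 and N4 on one carbon and a nitro group on the carbon para to it. In that chain N1 is the atom bonded to the benzene ring, N5 is the central atom with the formal positive charge, and N4 is the terminal atom with the formal negative charge. The partner is methyl cyanoformate: its cyano carbon C9 is bonded directly to the carbonyl carbon of a methyl ester group, and N6 is a terminal nitrogen with no substituent. The drawing pairs the substituted end of the azide with the substituted end of the cyano group: N1-C9 forms between the atoms that bear the aryl and ester groups, and N4-N6 forms between two nitrogens that bear no substituent. No bond breaks as drawn. The triple bond C9-N6 drops to a double bond in a Kekulé drawing of the product. What is new in the product is a tetrazole, a five-membered ring of one carbon and four nitrogens, with three nitrogens from the azide and the remaining two ring atoms from the cyano group. The aryl group stands on a ring nitrogen and the ester group on the ring carbon next to it, and the formal charges of N5 and N4 are gone.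

Both barriers start from the separated molecules; B3LYP-D3(BJ)/def2-SVP is the level of geometries, harmonic frequencies and energies alike; the gases are ideal, 1 atm each, 298.15 K; in this class two molecules meet at the saddle point. The Gibbs free energy of activation is the electronic barrier plus the changes in zero-point energy and thermal enthalpy, plus the entropy term, which is minus the temperature times the change in entropy. +12.9 kcal/mol: that is the correction of this step, whose barrier is 18.3 kcal/mol in electronic energy and 31.2 kcal/mol in free energy. At the saddle point the two partners travel and tumble as one body; the free motion that is lost shows in the entropy term, +12.6 kcal/mol by itself. With 31 of the class's steps counted the median correction is +13.6 kcal/mol; four in five range from +12.8 kcal/mol to +14.3 kcal/mol; the step told here lies inside that range. With 13.6 kcal/mol added, the electronic barrier met the barrier in free energy within 0.8 kcal/mol in at least four of five counted steps; the same serves for a further step of the class. Checked on this step itself: 31.9 kcal/mol from the rule, 31.2 kcal/mol from the calculation, a distance of 0.7 kcal/mol, inside the margin.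

How often such an estimate holds was counted on some computed cases of the class; for further cases it may hold less often.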